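How high is the barrier for `FC(F)[C:2](/[CH:8]=[CH:1]\[CH:3]=[CH:4]/[CH:5]=[CH2:6])=[CH2:9]>>FC(F)/[C:2]1=[CH:8]/[CH:1]=[CH:3]\[CH:4]=[CH:5]/[CH2:6][CH2:9]1`, and how far does that number differ from one level of theory to another?

Start with the bonds. One bond has to be made, C6-C9, and it joins the two methylene ends of the chain: C6 closes the chain at one end, and C9 hangs on C2, the carbon that also carries the difluoromethyl group. No bond breaks. The remaining work lies in the double bonds. C6-C5 drops to a single bond, and so do C4-C3, C1-C8 and C2-C9. Then C5-C4 rises to a double bond, and so do C3-C1 and C8-C2. Four double bonds stand in the chain as drawn, and three stand in the product. Walk around the product and you count a ring of eight carbons, with the difluoromethyl group as its one substituent.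

The step drawn here, read from left to right, is an 8 pi electrocyclic ring closure of an octatetraene.

The barrier is counted from the lowest conformer of the tetraene; the reactant end of the computed path is a coiled form of the chain that lies above that conformer, so a height counted from that end is smaller and is not the barrier of the reaction.

Now to the energies. The saddle point and the minima on both sides were optimised at B3LYP-D3(BJ)/def2-SVP, and each other level is a single point on those geometries. How high is the saddle point? How much energy separates chain and ring? And how far do these numbers differ from level to level?

Unless something else is named, barriers are counted from the reactant at its lowest located minimum and given in electronic energy, in the gas phase, at B3LYP-D3(BJ)/def2-SVP. The optimised structures themselves give a barrier that comes to 8.7 kcal/mol above the reactant at its lowest located minimum, in electronic energy at B3LYP-D3(BJ)/def2-SVP in the gas phase. For the whole step from chain to ring, the calculation reaches a reaction energy that comes to -16.5 kcal/mol between the reactant and the product, each at its lowest located minimum, in electronic energy at B3LYP-D3(BJ)/def2-SVP in the gas phase.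

Keep those structures and take the level whose name stands nearest to that one. Its single point yields a barrier that comes to 12.3 kcal/mol above the reactant at its lowest located minimum, in electronic energy at B3LYP/6-31G(d)//B3LYP-D3(BJ)/def2-SVP in the gas phase. For the whole step it has a reaction energy that comes to -13.4 kcal/mol between the reactant and the product, each at its lowest located minimum, in electronic energy at B3LYP/6-31G(d)//B3LYP-D3(BJ)/def2-SVP in the gas phase. With B3LYP-D3(BJ)/def2-SVP as the reference, B3LYP/6-31G(d)//B3LYP-D3(BJ)/def2-SVP gives a barrier, counted from the reactant at its lowest located minimum, that is 3.6 kcal/mol higher, in electronic energy in the gas phase.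

Next comes a level with another functional and another basis set. On the same structures, the computed height is a barrier that comes to 11.9 kcal/mol above the reactant at its lowest located minimum, in electronic energy at M06-2X/def2-TZVP//B3LYP-D3(BJ)/def2-SVP in the gas phase. From chain to ring, this single point arrives at a reaction energy that comes to -17.5 kcal/mol between the reactant and the product, each at its lowest located minimum, in electronic energy at M06-2X/def2-TZVP//B3LYP-D3(BJ)/def2-SVP in the gas phase. With B3LYP-D3(BJ)/def2-SVP as the reference, M06-2X/def2-TZVP//B3LYP-D3(BJ)/def2-SVP gives a barrier, counted from the reactant at its lowest located minimum, that is 3.2 kcal/mol higher, in electronic energy in the gas phase.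

The remaining level shares its basis set with the one just taken and brings a functional of its own. Its single point returns a barrier that comes to 11.2 kcal/mol above the reactant at its lowest located minimum, in electronic energy at ωB97X-D/def2-TZVP//B3LYP-D3(BJ)/def2-SVP in the gas phase. For the closed ring, the same single point comes out with a reaction energy that comes to -19.2 kcal/mol between the reactant and the product, each at its lowest located minimum, in electronic energy at ωB97X-D/def2-TZVP//B3LYP-D3(BJ)/def2-SVP in the gas phase. With B3LYP-D3(BJ)/def2-SVP as the reference, ωB97X-D/def2-TZVP//B3LYP-D3(BJ)/def2-SVP gives a barrier, counted from the reactant at its lowest located minimum, that is 2.5 kcal/mol higher, in electronic energy in the gas phase.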